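Start at the reactant end of the path, where the molecule is still an open chain and every bond is as drawn. The step on the page runs `FC(F)(F)[N+:9]([CH-:7][CH:6]=[CH2:1])=[CH2:3]>>FC(F)(F)[N:9]1[CH:7]=[CH:6][CH2:1][CH2:3]1`. The step drawn here, read from left to right, is a 1,5-electrocyclisation of a C-vinyl azomethine ylide.

Read the left-hand structure atom by atom. N9 carries three groups: the trifluoromethyl group, the methylene C3, and C7. As drawn, N9 is joined to C3 by a double bond and to C7 by a single bond, and it holds a formal positive charge. C7 holds the formal negative charge and carries one hydrogen. Next along the chain comes C6, also with one hydrogen, and C6 is joined by a double bond to the methylene end C1. That makes a chain of five atoms, in the order C3, N9, C7, C6, C1, with a methylene at each end. The molecule as a whole has no net charge.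

The two carbons that have to meet, C3 and C1, each bear two hydrogens and no other group. The one substituent on the reacting atoms that is not hydrogen is the trifluoromethyl group. It stands on N9, the atom bonded to both C3 and C7.

Now the right-hand structure. The two ends of the chain are joined, so a ring closes. The product is a five-membered ring of one nitrogen and four carbons, with no formal charges left. Walking round it from the nitrogen, the atoms run N9, C7, C6, C1, C3, and back to N9. The trifluoromethyl group stays on N9.

Between the two structures, one new bond forms: C3-C1. Nothing breaks outright. The other three changes are changes of bond order along the chain. C7-C6, a single bond on the left, rises to a double bond. N9-C3 drops to a single bond. C6-C1 drops to a single bond. The double bond of the product stands between C7 and C6, with C7 bonded to the nitrogen, and C1 and C3 end up as two neighbouring methylene groups in the ring.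

How far has C3-C1 come at the saddle point, and where does that place this step among its relatives?

A bond's progress is the share made of its change in Wiberg bond order from end to end of the path; the energies, electronic, in the gas phase, at B3LYP-D3(BJ)/def2-SVP, count from the minimum at the reactant end of the path. The barrier comes to 6.3 kcal/mol, the reaction energy to -49.8 kcal/mol. At the saddle point C3-C1 measures 2.56 Å (bond order 0.42). The 95 steps of its class, computed alike, have a median of 31% for how far the forming bond has come at the saddle point, and eight of ten lie between 30% and 33%; here it is 27%: this step lies under the lower end of that span. These steps split at their median reaction energy, -40.9 kcal/mol: the more downhill half has its saddle points at a median of 31%, the other half at 32%: within a point of each other: in this class the two halves do not part; this step is of the more downhill half. Taken class by class, 154 classes computed alike: the classes' saddle points lie at a median of 26% in the third with the most downhill median reaction energies (-108.0 kcal/mol to -35.0 kcal/mol), 39% in the middle third, 51% in the third at the uphill end (-10.0 kcal/mol to +38.3 kcal/mol); this step's class, at -40.9 kcal/mol, belongs to the first third; for related steps textbooks know this direction, the more downhill the earlier the saddle point, as the Hammond postulate. Eight of ten or more of the steps of this step's class keep within 2 points of its median; allow for as much on a next step of the class.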